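Note to self, start from the drawing: `COC[CH2:1][OH:3].COC[N:9]=[CH2:8]>>COC[CH:1]=[O:3].COC[NH:9][CH3:8]`. On the left, C1 carries the hydroxyl oxygen O3 with its hydrogen H3, and it also carries H1. Next to C1 stands a methylene carbon with a methoxy group on it. In the partner, C8 is a methylene end, double-bonded to N9, and N9 bears a methoxymethyl group. So the hydrogens on the alcohol side sit on neighbouring atoms, and so do the two atoms of the imine that take them up.

As drawn, from left to right, this step is an uncatalysed transfer of two hydrogens from an alcohol to an imine.

Reading the two sides against each other, H1-C8 and H3-N9 form, while H1-C1 and O3-H3 break. C1-O3 rises to a double bond and C8-N9 drops to a single bond.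

Now the questions to keep straight. How high is the barrier of this one saddle point? From where is it counted? What happens to the number when only the method changes?

The level is ωB97M-V/def2-TZVP//B3LYP-D3(BJ)/def2-SVP in the gas phase, the energies are given in electronic energy and a barrier is counted from the separated molecules, unless something else is named. For the separated molecules as zero, the calculation finds a barrier that comes to 29.0 kcal/mol above the separated molecules, in electronic energy at ωB97M-V/def2-TZVP//B3LYP-D3(BJ)/def2-SVP in the gas phase.

The partners also form a complex at the reactant end of the path, and that minimum is a starting point of its own. Counted from there, the same saddle point has a barrier that comes to 34.0 kcal/mol above the complex of the two partners, in electronic energy at ωB97M-V/def2-TZVP//B3LYP-D3(BJ)/def2-SVP in the gas phase. For the geometry's own method, counted from the complex of the two partners the barrier in electronic energy at B3LYP-D3(BJ)/def2-SVP in the gas phase is 8.7 kcal/mol higher than counted from the separated molecules. The depth of the complex is no sharp number here: in a double-zeta basis close partners borrow each other's basis functions, and that lowers both the complex and the transition state by a few kcal/mol against the separated molecules.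

Next, keep the structures and swap the method. In the calculation, level after level on the same structures (the saddle point and the minima on both sides, from B3LYP-D3(BJ)/def2-SVP), the barrier in electronic energy above the separated molecules in the gas phase reads 17.6 kcal/mol at B3LYP-D3(BJ)/def2-SVP, 25.7 kcal/mol at M06-2X/6-31G(d), 29.2 kcal/mol at M06-2X/def2-TZVP, 21.7 kcal/mol at PBE0-D3(BJ)/def2-TZVP and 29.0 kcal/mol at ωB97M-V/def2-TZVP. Each of these can be set against the geometry's own method. Taking them one at a time, from B3LYP-D3(BJ)/def2-SVP to M06-2X/6-31G(d)//B3LYP-D3(BJ)/def2-SVP the barrier, counted from the separated molecules, rises by 8.1 kcal/mol; both barriers are in electronic energy in the gas phase. Then, from B3LYP-D3(BJ)/def2-SVP to M06-2X/def2-TZVP//B3LYP-D3(BJ)/def2-SVP the barrier, counted from the separated molecules, rises by 11.6 kcal/mol; both barriers are in electronic energy in the gas phase. And from B3LYP-D3(BJ)/def2-SVP to PBE0-D3(BJ)/def2-TZVP//B3LYP-D3(BJ)/def2-SVP the barrier, counted from the separated molecules, rises by 4.1 kcal/mol; both barriers are in electronic energy in the gas phase.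

Last, what do the surroundings do to the barrier? To begin, at B3LYP-D3(BJ)/def2-SVP, in electronic energy, a conductor-like polarizable continuum model of acetonitrile in place of the gas phase raises the barrier, counted from the separated molecules, by 1.3 kcal/mol. Then, at B3LYP-D3(BJ)/def2-SVP, in electronic energy, the SMD (solvation model based on density) continuum model of acetonitrile in place of the gas phase moves the barrier, counted from the separated molecules, by 0.7 kcal/mol: the two values count as about the same. Switching solvent, at B3LYP-D3(BJ)/def2-SVP, in electronic energy, a conductor-like polarizable continuum model of toluene in place of the gas phase moves the barrier, counted from the separated molecules, by 0.7 kcal/mol: the two values count as about the same. And with the other model, at B3LYP-D3(BJ)/def2-SVP, in electronic energy, the SMD (solvation model based on density) continuum model of toluene in place of the gas phase moves the barrier, counted from the separated molecules, by 0.2 kcal/mol: the two values count as about the same.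

Where does the step lead? The path closes with a reaction energy that comes to -5.8 kcal/mol between the minima at the two ends of the path, in electronic energy at B3LYP-D3(BJ)/def2-SVP in the gas phase. The step also has a reaction energy that comes to -5.7 kcal/mol between the minima at the two ends of the path, in electronic energy at ωB97M-V/def2-TZVP//B3LYP-D3(BJ)/def2-SVP in the gas phase.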